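In the nitrone `C1CC1[N+:8](=[CH2:5])[O-:6]` the nitrogen N8 carries a cyclopropyl group and a formal positive charge. N8 is bonded to the unsubstituted methylene carbon C5 and to O6, which bears a formal negative charge. In the alkyne `COC[C:4]#[C:9]C` the two carbons of the triple bond carry different groups: C4 bears a methoxymethyl group and C9 a methyl group. The two ends of one molecule can therefore meet the two ends of the other in two ways.

Path 1 is drawn as `C1CC1[N+:8](=[CH2:5])[O-:6].COC[C:4]#[C:9]C>>COC[C:4]1=[C:9](C)[CH2:5][N:8](C2CC2)[O:6]1`: C5-C9 forms and O6-C4 forms, and the ring closes to `COCC1=C(C)CN(C2CC2)O1`. Path 2 is drawn as `C1CC1[N+:8](=[CH2:5])[O-:6].COC[C:4]#[C:9]C>>COC[C:4]1=[C:9](C)[O:6][N:8](C2CC2)[CH2:5]1`: C5-C4 forms and O6-C9 forms, and the ring closes to `COC[C:4]1=[C:9](C)[O:6][N:8](C2CC2)[CH2:5]1`. Each path makes two new bonds and closes a ring of five atoms. In both products C5-N8 is a single bond, and C4 and C9 are joined by a double bond in the ring.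

The forecaster reasoned that the ether oxygen of the methoxymethyl group would draw electron density from C4 by induction. It judged, probably mistakenly, that C4 would thereby be the more electrophilic end of the triple bond; such a group usually makes the far carbon, here C9, the more electrophilic one. From that judgement the forecaster argued that O6, as the more nucleophilic end of the dipole, should bond to C4. The forecaster thought that the oxygen end would also leave the methoxymethyl group more room than the nitrone carbon and the nitrogen with its cyclopropyl group. The methyl group was expected to cost little beside the nitrone carbon. The forecaster expected that path 1 would have the lower barrier, and it guessed a figure for the gap between the two barriers.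

Unless something else is named, barriers are counted from the separated molecules and given in electronic energy, in the gas phase, at ωB97M-V/def2-TZVP//B3LYP-D3(BJ)/def2-SVP. On the order of the two barriers, the blind forecast that path 1 would have the lower barrier does not hold: the barrier in electronic energy above the separated molecules at ωB97M-V/def2-TZVP//B3LYP-D3(BJ)/def2-SVP in the gas phase on path 1, 14.2 kcal/mol, is higher than that on path 2, 12.0 kcal/mol. The blind forecast of 1.5 kcal/mol for the gap by which path 1 would lie below the other, both barriers taken in electronic energy above the separated molecules at ωB97M-V/def2-TZVP//B3LYP-D3(BJ)/def2-SVP in the gas phase, came out 3.7 kcal/mol too large.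

At each transition state the reacting atoms form a ring of five atoms. By bond order is meant the Wiberg bond order in the IAO basis, at B3LYP-D3(BJ)/def2-SVP. On path 1 the saddle point shows C5-C9 at 2.12 Å and O6-C4 at 2.17 Å at the transition state of path 1. C5-C9 has covered 38% of the way to its product bond order, and O6-C4 has covered 28% of the way to its product bond order. The saddle point of path 2 shows C5-C4 at 2.12 Å and O6-C9 at 2.18 Å at the transition state of path 2. C5-C4 has covered 37% of the way to its product bond order, and O6-C9 has covered 28% of the way to its product bond order. As for the position of these saddle points along the paths, the transition state is early in both paths.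

Path 2 is favoured over path 1, of the paths computed. In the calculation, the barrier in electronic energy above the separated molecules at ωB97M-V/def2-TZVP//B3LYP-D3(BJ)/def2-SVP in the gas phase of path 2 lies 2.2 kcal/mol below that of path 1. The two ring products can be set side by side as well: the reaction energy in electronic energy between the separate, relaxed molecules of the two sides at ωB97M-V/def2-TZVP//B3LYP-D3(BJ)/def2-SVP in the gas phase on path 1, -50.2 kcal/mol, is higher than that on path 2, -52.6 kcal/mol. The same two transition states also carry a second pair of barriers: the barrier in electronic energy above the separated molecules at B3LYP-D3(BJ)/def2-SVP in the gas phase on path 1, 9.3 kcal/mol, is higher than that on path 2, 6.8 kcal/mol.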